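The bonds at issue in `C=[C:1](C)[C:2](=O)[CH2:7][C:8](=O)O>>O=[C:2]=[CH2:7].C=[C:1](C)[C:8](=O)O` are C8-C1, which forms, C7-C8, which breaks, and C2-C1, which breaks. The steps of its class are taken from two public data sets and computed anew: those in which the same pattern of bonds between the same elements forms, breaks and changes in order. The reactant is a beta-keto acid that carries an alkene carbon at its ketone end. C2 is the ketone carbon: it bears a doubly bonded oxygen and stands between C1 and C7. C1 is an alkene carbon with a methyl group and a double bond to a terminal methylene group, and it bears no hydrogen. C7 is a methylene carbon, with two hydrogens, and links C2 to C8. C8 is the carbon of the carboxylic acid, with a doubly bonded oxygen and a hydroxyl group. The four reacting atoms thus lie along one open chain, in the sequence C1, C2, C7, C8. The step takes the carboxylic acid carbon from the far end of that chain and attaches it to the alkene carbon, while the ketone carbon parts from the alkene carbon. C7-C2 rises to a double bond. No hydrogen atom changes its bonded partner, and no formal charge appears on either side as drawn. The six carbons of the reactant divide into two molecules: in the ketene `[CH2:7]=[C:2]=O`, C2 bears a double bond to its oxygen and a double bond to C7; in the methacrylic acid `C=[C:1](C)[C:8](=O)O`, the new bond joins C1 to C8, and C1 bears the carboxylic acid group in place of the ketone carbon. At the saddle point the reacting atoms form a ring of four atoms, C1, C2, C7 and C8. Both barriers are electronic energies in the gas phase, counted from the minimum at the reactant end of the path, on geometries from B3LYP-D3(BJ)/def2-SVP. This step's barrier reads 89.0 kcal/mol at M06-2X/def2-TZVP and 89.0 kcal/mol at ωB97M-V/def2-TZVP, a move by 0.0 kcal/mol. For that change the class's median is +0.6 kcal/mol over 413 steps computed alike; eight of ten lie between -0.9 kcal/mol and +1.7 kcal/mol; this step lies inside that span. A next step of this class computed alike: its barrier at M06-2X/def2-TZVP plus the class's median, give or take 1.5 kcal/mol, is what to expect at ωB97M-V/def2-TZVP: it held in eight of ten or more of these steps. This step's own sum, 89.6 kcal/mol, misses its barrier at ωB97M-V/def2-TZVP by 0.6 kcal/mol: within the allowance; with nothing added the two barriers lie 0.0 kcal/mol apart; this step is itself among the 413 steps counted.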